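`O=[C:5]1[CH2:8][C@@:2](c2ccccc2)(c2ccoc2)[O:3]1`

I start with the drawing. C2 carries a phenyl group and a furan ring, and it is bonded to O3 and C8. C8 is a methylene, and it sits next to the carbonyl carbon C5. C5 is bonded to O3. That closes a ring of four atoms.

Here is the step: `O=[C:5]1[CH2:8][C@@:2](c2ccccc2)(c2ccoc2)[O:3]1>>O=[C:5]=[CH2:8].c1ccc([C:2](c2ccoc2)=[O:3])cc1`.

As drawn, from left to right, this step is a [2+2] cycloreversion of a beta-lactone to a ketene and a carbonyl compound.

I commit to the bond changes. Two bonds break: C8-C2 and O3-C5. C2-O3 rises to a double bond. C8-C5 rises to a double bond.

Now I ask what the groups on C2 might do. The forecaster reasoned that both rings would stabilise positive charge at C2. That should bring the barrier below that of a beta-lactone without such groups.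

Next I ask about the overall energy. The forecaster judged that the two lost sigma bonds would be strong. It expected the new pi bonds to fall short of paying for them. Opening the ring and conjugation in the ketone should help somewhat. The forecaster concluded that the step would cost energy.

I need a convention before any number. Unless something else is named, an energy here is an electronic energy at ωB97M-V/def2-TZVP on geometries from B3LYP-D3(BJ)/def2-SVP in the gas phase, and a barrier is counted from the reactant at its lowest located minimum.

The climb comes next. The calculation finds a barrier of 50.8 kcal/mol in electronic energy above the reactant at its lowest located minimum at ωB97M-V/def2-TZVP//B3LYP-D3(BJ)/def2-SVP in the gas phase.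

The blind forecast of 33.0 kcal/mol for the barrier in electronic energy above the reactant at its lowest located minimum at ωB97M-V/def2-TZVP//B3LYP-D3(BJ)/def2-SVP in the gas phase came out 17.8 kcal/mol too low.

Where do I count from? The path has a minimum of its own at the reactant end, and that gives me a second zero. From there I read a barrier of 50.1 kcal/mol in electronic energy above the minimum at the reactant end of the path at ωB97M-V/def2-TZVP//B3LYP-D3(BJ)/def2-SVP in the gas phase.

Now I keep the geometries and change the method. With the saddle point and the minima on both sides kept as optimised at B3LYP-D3(BJ)/def2-SVP, the barrier in electronic energy above the reactant at its lowest located minimum in the gas phase comes to 41.5 kcal/mol at B3LYP-D3(BJ)/def2-SVP, 42.2 kcal/mol at B3LYP/6-31G(d), 49.0 kcal/mol at M06-2X/6-311+G(d,p), 47.4 kcal/mol at PBE0-D3(BJ)/def2-SVP and 50.8 kcal/mol at ωB97M-V/def2-TZVP.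

I take the shifts one at a time. Going from B3LYP-D3(BJ)/def2-SVP to B3LYP/6-31G(d)//B3LYP-D3(BJ)/def2-SVP, in electronic energy in the gas phase, moves the barrier, counted from the reactant at its lowest located minimum, by 0.7 kcal/mol, which counts as about the same. Next, going from B3LYP-D3(BJ)/def2-SVP to PBE0-D3(BJ)/def2-SVP//B3LYP-D3(BJ)/def2-SVP, in electronic energy in the gas phase, raises the barrier, counted from the reactant at its lowest located minimum, by 5.9 kcal/mol. Then, going from B3LYP-D3(BJ)/def2-SVP to M06-2X/6-311+G(d,p)//B3LYP-D3(BJ)/def2-SVP, in electronic energy in the gas phase, raises the barrier, counted from the reactant at its lowest located minimum, by 7.5 kcal/mol.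

Last, I ask where the step leads. The path closes with a reaction energy of 21.5 kcal/mol in electronic energy between the minima at the two ends of the path at ωB97M-V/def2-TZVP//B3LYP-D3(BJ)/def2-SVP in the gas phase. I also note a reaction energy of 17.7 kcal/mol in electronic energy between the minima at the two ends of the path at B3LYP-D3(BJ)/def2-SVP in the gas phase. The calculation adds a reaction energy of 25.6 kcal/mol in electronic energy between the separate, relaxed molecules of the two sides at ωB97M-V/def2-TZVP//B3LYP-D3(BJ)/def2-SVP in the gas phase.

The blind forecast of 8.0 kcal/mol for the reaction energy in electronic energy between the separate, relaxed molecules of the two sides at ωB97M-V/def2-TZVP//B3LYP-D3(BJ)/def2-SVP in the gas phase came out 17.6 kcal/mol too low.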